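`COC(=O)[C:1](C#N)=[N+:5]=[N-:9].FC(F)(F)[N:3]=[CH2:7]`

Five atoms close into the ring: C1, N5, N9, N3 and C7. The step as drawn is `COC(=O)[C:1](C#N)=[N+:5]=[N-:9].FC(F)(F)[N:3]=[CH2:7]>>COC(=O)[C@@:1]1(C#N)[N:5]=[N:9][N:3](C(F)(F)F)[CH2:7]1`. The step drawn here, read from left to right, is a 1,3-dipolar cycloaddition of a diazo compound to an imine. Here partner A is `COC(=O)[C:1](C#N)=[N+:5]=[N-:9]`, which bears C1, N5 and N9, and partner B is `[CH2:7]=[N:3]C(F)(F)F`, which bears N3 and C7.

I go round the ring and name what sits on it. C1 carries the ester group and the cyano group. C7 is a methylene end. N3 carries the trifluoromethyl group. Two bonds form: C1-C7 and N9-N3. C1-N5 drops to a single bond. C7-N3 drops to a single bond. N5-N9 is drawn double on both sides, so the drawing alone leaves it open. That gives me my questions. Do the new bonds arrive in one stage or in two? Which has come further at the transition state? Which partner gives electrons? What does the bending of each partner cost? How high is the barrier, and where does the step end?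

I start with geometry. The forming ring shows 1.98 Å for C1-C7 and 2.17 Å for N9-N3 at the transition state. I place the finished ring beside that, with C1-C7 at 1.55 Å at the product end of the path and N9-N3 at 1.36 Å.

Two different bonds need a common measure. Bond orders are Wiberg bond orders in the IAO basis and charges are IAO charges, at B3LYP-D3(BJ)/def2-SVP. I now compare the two new bonds directly: the bond order of C1-C7 at the transition state, 0.50, is larger than that of N9-N3, 0.32. In terms of progress, C1-C7 stands at 52% of its change in bond order at the transition state, and N9-N3 stands at 28% of its change in bond order. Along the path N9-N3 lags behind C1-C7. Even so, along the path the bonds change in one stage. I take the mean next. On average the two forming bonds stand at 40% of their change in bond order at the transition state, and this is a central transition state.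

What has become of the bonds already in place? I find a bond order of 1.43 for C7-N3 at the transition state, a bond order of 1.06 for C1-N5 and a bond order of 2.40 for N5-N9.

Does charge pass between the partners? Yes: partner A has given up 0.16 e of charge at the transition state, and partner B has taken up 0.16 e of charge at the transition state.

Now I turn to energy. What follows is electronic energy at ωB97M-V/def2-TZVP on geometries from B3LYP-D3(BJ)/def2-SVP in the gas phase, with each barrier counted from the separated molecules, wherever nothing else is named. I begin with the cost of bending. The electronic distortion energy of partner A at B3LYP-D3(BJ)/def2-SVP in the gas phase, 28.8 kcal/mol, is larger than that of partner B, 12.1 kcal/mol. I then bring in the contact between the bent partners: the 28.8 kcal/mol of electronic energy to distort partner A, the 12.1 kcal/mol of electronic energy to distort partner B and the electronic interaction energy of -24.2 kcal/mol between them add up to the barrier of 16.7 kcal/mol in electronic energy above the separated molecules at B3LYP-D3(BJ)/def2-SVP in the gas phase.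

How high is the climb on the main scale? The calculation gives a barrier of 20.1 kcal/mol above the separated molecules, in electronic energy at ωB97M-V/def2-TZVP//B3LYP-D3(BJ)/def2-SVP in the gas phase. Where does the step end? It closes with a -16.1 kcal/mol reaction energy between the separate, relaxed molecules of the two sides, in electronic energy at ωB97M-V/def2-TZVP//B3LYP-D3(BJ)/def2-SVP in the gas phase.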